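One starting structure stands at the head of both paths: `CC(=O)O[C:6]1=[CH:7][CH2:8][O:9][S@@:2](=O)[CH2:3]1`. Read it with care. The ring holds six atoms, C3, S2, O9, C8, C7 and C6, with the acetoxy group on C6 and a further, doubly bound oxygen on S2. Both paths also end in the same place: `CC(=O)O[C:6]1=[CH:7][CH2:8][O:9][S@@:2](=O)[CH2:3]1>>CC(=O)O[C:6]([CH:7]=[CH2:8])=[CH2:3].O=[S:2]=[O:9]`. The two fragments are `C=CC(=C)OC(C)=O` and `O=S=O`.

What, then, differs? The bonds leave no room for a difference. On either path C3-S2 breaks and C8-O9 breaks. Each of C3-C6, C7-C8 and O9-S2 rises to a double bond, and C6-C7 drops to a single bond. The paths differ by name alone: one transition state is exo, the other endo, and in each the reacting atoms form a ring of six atoms.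

A sceptic wants three things settled before saying anything about this fork. How far has a breaking bond come at each transition state? What barrier does each path show? And once the barriers are known, which quantities tell the two saddle points apart, and which do not?

Progress along a bond needs a measure: the charges are IAO charges and the bond orders are of Wiberg's kind, in the IAO basis, at B3LYP-D3(BJ)/def2-SVP. Follow the exo path to its saddle point, and C3-S2 stands at 53% of its change in bond order at the exo transition state. Follow the endo path to its own, and C3-S2 stands at 47% of its change in bond order at the endo transition state.

A share of bond order says where a structure stands on its path, and it says nothing yet about height. For height, the ground has to be named: the level is ωB97M-V/def2-TZVP//B3LYP-D3(BJ)/def2-SVP in the gas phase and the energies are given in electronic energy, unless something else is named; a barrier is counted from the reactant at its lowest located minimum. Now both saddle points can be set against the one reactant, and from the endo path to the exo path the barrier in electronic energy above the reactant at its lowest located minimum at ωB97M-V/def2-TZVP//B3LYP-D3(BJ)/def2-SVP in the gas phase goes up by 1.4 kcal/mol, from 24.9 kcal/mol to 26.3 kcal/mol. What does that gap mean for the fork? The endo path is favoured over the exo path, of the paths computed.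

Next comes the search for what sets the two transition states apart, one quantity at a time. Do they differ in the bond from C3 to sulfur? The share of its change in bond order that C3-S2 has made at the endo transition state, 47%, is smaller than that at the exo transition state, 53%. What about O9, the atom that parts from C8? The charge on O9 at the exo transition state, -0.66 e, is more positive than that at the endo transition state, -0.69 e. And the remaining bond and atoms? The two paths are about the same in the share of its change in bond order that C8-O9 has made, the charge on C3, the charge on C8 and the charge on S2, all at the transition state.

Where does each saddle point stand along its path? The transition state is central in both paths.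

Two checks remain for the sceptic. Does the far end of the path separate the two? The reaction energy in electronic energy between the separate, relaxed molecules of the two sides at ωB97M-V/def2-TZVP//B3LYP-D3(BJ)/def2-SVP in the gas phase on the endo path, 10.6 kcal/mol, and that on the exo path, 10.6 kcal/mol, are about the same. And what do the barriers look like with the functional that produced the geometries? The barrier in electronic energy above the reactant at its lowest located minimum at B3LYP-D3(BJ)/def2-SVP in the gas phase on the endo path, 20.2 kcal/mol, and that on the exo path, 21.1 kcal/mol, are about the same.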